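In `CC[N+:3](=[CH2:2])[O-:5]` an ethyl group sits on N3, C2 is a bare methylene end, and O5 carries the negative charge beside the positive N3. The alkene `CO/[CH:9]=[CH:4]/C` carries a methoxy group on C9 and a methyl group on C4.

Which bonds change? The step as drawn is `CC[N+:3](=[CH2:2])[O-:5].CO/[CH:9]=[CH:4]/C>>CC[N:3]1[CH2:2][C@@H:4](C)[C@H:9](OC)[O:5]1`. The step drawn here, read from left to right, is a 1,3-dipolar cycloaddition of a nitrone to an alkene. Two bonds form, C2-C4 and O5-C9, and with N3 they close a ring of five atoms. C2-N3 drops to a single bond, and C4-C9 drops to a single bond.

What could the structures alone say about the energies? The forecaster reasoned that a nitrone without an aryl substituent would not be strongly stabilised. It reasoned that the methoxy group would raise the donor orbital of the alkene and leave a small frontier gap, so the barrier should be low. For the overall balance, the forecaster reasoned that exchanging two double bonds for two new single bonds would release energy, and that the weak nitrogen-oxygen bond kept in the ring would temper the gain.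

How high is the climb? For all that comes, here the level is ωB97M-V/def2-TZVP//B3LYP-D3(BJ)/def2-SVP in the gas phase, energies are told in electronic energy and a barrier is measured from the separated molecules, save where something else is named. The transition state computed for this step is the exo one; the endo one lies lower in energy. Endo and exo go by the alkene's methyl group here, and not by its ether group. The calculation arrives at a barrier that comes to 14.4 kcal/mol in electronic energy above the separated molecules at ωB97M-V/def2-TZVP//B3LYP-D3(BJ)/def2-SVP in the gas phase. On this height, the blind forecast of 13.0 kcal/mol for the barrier in electronic energy above the separated molecules at ωB97M-V/def2-TZVP//B3LYP-D3(BJ)/def2-SVP in the gas phase was 1.4 kcal/mol too low, which counts as a hit.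

What happens to that number with each further term? Zero-point energy is the vibrational energy that a molecule retains even in its lowest vibrational state. With this term comes a barrier that comes to 15.7 kcal/mol in electronic energy with zero-point energy above the separated molecules at ωB97M-V/def2-TZVP//B3LYP-D3(BJ)/def2-SVP in the gas phase. The next kind of energy brings a barrier that comes to 15.1 kcal/mol in enthalpy above the separated molecules at ωB97M-V/def2-TZVP//B3LYP-D3(BJ)/def2-SVP in the gas phase. Then stands a barrier that comes to 28.7 kcal/mol in free energy (harmonic, 1 atm) above the separated molecules at ωB97M-V/def2-TZVP//B3LYP-D3(BJ)/def2-SVP in the gas phase. A separate treatment of the low modes brings a barrier that comes to 29.0 kcal/mol in free energy (low modes after Grimme, 1 atm) above the separated molecules at ωB97M-V/def2-TZVP//B3LYP-D3(BJ)/def2-SVP in the gas phase. The other standard state has a barrier that comes to 26.8 kcal/mol in free energy (harmonic, 1 M) above the separated molecules at ωB97M-V/def2-TZVP//B3LYP-D3(BJ)/def2-SVP in the gas phase. Both changes at once yield a barrier that comes to 27.2 kcal/mol in free energy (low modes after Grimme, 1 M) above the separated molecules at ωB97M-V/def2-TZVP//B3LYP-D3(BJ)/def2-SVP in the gas phase.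

From where is the climb counted? The calculation also reaches a barrier that comes to 19.1 kcal/mol in electronic energy above the complex of the two partners at ωB97M-V/def2-TZVP//B3LYP-D3(BJ)/def2-SVP in the gas phase. The same start yields a barrier that comes to 22.7 kcal/mol in free energy (harmonic, 1 M) above the complex of the two partners at ωB97M-V/def2-TZVP//B3LYP-D3(BJ)/def2-SVP in the gas phase. Counted from the complex of the two partners the barrier in electronic energy at B3LYP-D3(BJ)/def2-SVP in the gas phase is 6.7 kcal/mol higher than counted from the separated molecules. One caution: in a basis of this size each partner borrows the other's basis functions once the two are close, which lowers the complex and the transition state by a few kcal/mol against the separated molecules (basis-set superposition).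

Where does the step lead? The path has a reaction energy of -31.7 kcal/mol in electronic energy between the minima at the two ends of the path at ωB97M-V/def2-TZVP//B3LYP-D3(BJ)/def2-SVP in the gas phase. Its geometry method has a reaction energy of -26.5 kcal/mol in electronic energy between the minima at the two ends of the path at B3LYP-D3(BJ)/def2-SVP in the gas phase. The step has a reaction energy of -39.3 kcal/mol in electronic energy between the separate, relaxed molecules of the two sides at ωB97M-V/def2-TZVP//B3LYP-D3(BJ)/def2-SVP in the gas phase. The blind forecast of -28.0 kcal/mol for the reaction energy in electronic energy between the separate, relaxed molecules of the two sides at ωB97M-V/def2-TZVP//B3LYP-D3(BJ)/def2-SVP in the gas phase was 11.3 kcal/mol too high.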